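`CC/[CH:5]=[N+:1](/C)[O-:8].O=[N+]([O-])/[CH:7]=[CH:4]/C(F)(F)F`

Look at the ring of five atoms in which the bonds change: C5, N1, O8, C4 and C7, taken in that order around the ring. You can find all of them in the reaction as drawn: `CC/[CH:5]=[N+:1](/C)[O-:8].O=[N+]([O-])/[CH:7]=[CH:4]/C(F)(F)F>>CC[C@H:5]1[N:1](C)[O:8][C@H:4](C(F)(F)F)[C@H:7]1[N+](=O)[O-]`. As drawn, from left to right, this step is a 1,3-dipolar cycloaddition of a nitrone to an alkene.

Now take the two partners in turn and read each one off the drawing. One partner is `CC/[CH:5]=[N+:1](/C)[O-:8]`. Here C5 carries an ethyl group and a hydrogen, and a double bond joins it to N1. N1 also carries a methyl group and O8, with a formal positive charge on N1 and a formal negative charge on O8. The other partner is `O=[N+]([O-])/[CH:7]=[CH:4]/C(F)(F)F`. Here a double bond joins C7 and C4, C7 bears the nitro group and C4 bears the trifluoromethyl group.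

Now join the two partners. Two bonds form, C5-C7 and O8-C4, and each links one partner to the other. C5-N1 drops to a single bond. C7-C4 drops to a single bond. In the product, `CC[C@H:5]1[N:1](C)[O:8][C@H:4](C(F)(F)F)[C@H:7]1[N+](=O)[O-]`, you find the five atoms in one ring, with the ethyl group on C5, the methyl group on N1, the nitro group on C7 and the trifluoromethyl group on C4, and N1 and O8 now carry no formal charge. The transition state here is the exo one, with the nitro group as the reference group.

You need two conventions for the numbers ahead. Unless something else is named, an energy here is an electronic energy at B3LYP-D3(BJ)/def2-SVP in the gas phase and a barrier is counted from the complex of the two partners. In the same way, charges are IAO charges and bond orders are Wiberg bond orders in the IAO basis.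

With those in hand, walk along the path. What do C5-C7 and O8-C4 measure on the way up? 25% of the way along the stretch of the path in which the bonds change, the electronic energy at B3LYP-D3(BJ)/def2-SVP in the gas phase lies 5.2 kcal/mol above the complex of the two partners; C5-C7 measures 2.71 Å (bond order 0.09), O8-C4 measures 2.20 Å (0.20).

Next comes the top of the climb. Where does the transition state lie? The transition state is reached at 56% of the stretch of the path in which the bonds change. Judged by how far the bond changes have come, the transition state is early. How high is it? The calculation finds a barrier of 10.0 kcal/mol at B3LYP-D3(BJ)/def2-SVP in the gas phase, in electronic energy, above the complex of the two partners, and right beside it a barrier of 11.6 kcal/mol at ωB97M-V/def2-TZVP//B3LYP-D3(BJ)/def2-SVP in the gas phase, in electronic energy, above the complex of the two partners. The path has a single stage.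

Now carry on past the top of the climb. What do C5-C7 and O8-C4 measure on the way down? 99% of the way along the stretch of the path in which the bonds change, the electronic energy at B3LYP-D3(BJ)/def2-SVP in the gas phase lies 13.4 kcal/mol below the complex of the two partners; C5-C7 measures 1.69 Å (bond order 0.87), O8-C4 measures 1.46 Å (0.92). Note that the point at 99% of that stretch is not the path's end: its energy stands 8.2 kcal/mol above the minimum at the product end of the path. The calculation gives a reaction energy of -21.6 kcal/mol at B3LYP-D3(BJ)/def2-SVP in the gas phase, in electronic energy, between the minima at the two ends of the path.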